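The reactant `C[c:1]1[n:5][nH:7][c:3]([C:9]#N)[cH:4]1` is a five-membered ring of three carbons and two nitrogens. C1 carries a methyl group and is bonded to N5. N5 is bonded to N7, which carries a hydrogen. C3, the ring neighbour of N7, carries the cyano group through its carbon C9. C4, between C1 and C3, carries only a hydrogen.

What does the product ask of these atoms? In `C[C:1]1=[N:5][NH+:7]=[C-:3][CH:4]1[C:9]#N` the cyano group stands on C4, beside the hydrogen that was already there. C3 is left with two ring neighbours and a formal negative charge, and N7 bears a formal positive charge. So C4-C9 forms and C3-C9 breaks: the cyano carbon moves from one ring carbon to the adjacent one.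

Which atoms are involved at the saddle point? C9 leaves C3 and arrives at C4, and these two are bonded to each other. At the transition state the reacting atoms C3, C4 and C9 form a ring of three atoms.

Where were the structures found? The saddle point and the minima on both sides of it were optimised at B3LYP-D3(BJ)/def2-SVP in the gas phase. Each further level is a single point on those geometries.

How are the energies counted? The convention is this: unless something else is named, an energy here is an electronic energy at B3LYP-D3(BJ)/def2-SVP in the gas phase, and a barrier is counted from the minimum at the reactant end of the path.

How high is the climb at the level of the geometries themselves? For the migration of the cyano group the calculation gives a barrier of 81.0 kcal/mol in electronic energy above the minimum at the reactant end of the path at B3LYP-D3(BJ)/def2-SVP in the gas phase.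

What do the other levels make of the same climb? One of them returns a barrier of 81.6 kcal/mol in electronic energy above the minimum at the reactant end of the path at B3LYP/def2-SVP//B3LYP-D3(BJ)/def2-SVP in the gas phase. Next comes a barrier of 79.3 kcal/mol in electronic energy above the minimum at the reactant end of the path at M06-2X/def2-TZVP//B3LYP-D3(BJ)/def2-SVP in the gas phase. The remaining one yields a barrier of 78.8 kcal/mol in electronic energy above the minimum at the reactant end of the path at ωB97M-V/def2-TZVP//B3LYP-D3(BJ)/def2-SVP in the gas phase.

Where does the product minimum lie against the reactant minimum? The optimisation level assigns the step a reaction energy of 57.2 kcal/mol in electronic energy between the minima at the two ends of the path at B3LYP-D3(BJ)/def2-SVP in the gas phase. The single points come out as a reaction energy of 57.9 kcal/mol in electronic energy between the minima at the two ends of the path at B3LYP/def2-SVP//B3LYP-D3(BJ)/def2-SVP in the gas phase, then a reaction energy of 53.9 kcal/mol in electronic energy between the minima at the two ends of the path at M06-2X/def2-TZVP//B3LYP-D3(BJ)/def2-SVP in the gas phase. The last entry is a reaction energy of 51.2 kcal/mol in electronic energy between the minima at the two ends of the path at ωB97M-V/def2-TZVP//B3LYP-D3(BJ)/def2-SVP in the gas phase.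

How much does the barrier move with the change of level? Set against B3LYP-D3(BJ)/def2-SVP, B3LYP/def2-SVP//B3LYP-D3(BJ)/def2-SVP moves the barrier, counted from the minimum at the reactant end of the path, by 0.5 kcal/mol, which counts as about the same, both in electronic energy in the gas phase. Set against B3LYP-D3(BJ)/def2-SVP, M06-2X/def2-TZVP//B3LYP-D3(BJ)/def2-SVP lowers the barrier, counted from the minimum at the reactant end of the path, by 1.8 kcal/mol, both in electronic energy in the gas phase. Set against B3LYP-D3(BJ)/def2-SVP, ωB97M-V/def2-TZVP//B3LYP-D3(BJ)/def2-SVP lowers the barrier, counted from the minimum at the reactant end of the path, by 2.3 kcal/mol, both in electronic energy in the gas phase.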